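The azide `C=C[N:5]=[N+:4]=[N-:6]` and the alkene `[CH2:7]=[C:1](C#N)C#N` can join in two ways: the paths share their starting structures and differ in which end of the alkene meets which end of the azide. In the azide, N5 carries the vinyl group, N4 stands in the middle of the chain of three nitrogens, and N6 is the terminal atom. In the alkene, C1 carries the two cyano groups and C7 is the methylene end.

One path, substituted carbon at substituted nitrogen, is drawn as `C=C[N:5]=[N+:4]=[N-:6].N#C[C:1](C#N)=[CH2:7]>>C=C[N:5]1[N:4]=[N:6][CH2:7][C:1]1(C#N)C#N`. Here N5-C1 forms and N6-C7 forms. The other path, substituted carbon at terminal nitrogen, is drawn as `C=C[N:5]=[N+:4]=[N-:6].N#C[C:1](C#N)=[CH2:7]>>C=C[N:5]1[N:4]=[N:6][C:1](C#N)(C#N)[CH2:7]1`. Here N5-C7 forms and N6-C1 forms. Each product holds a five-membered ring of three nitrogens and two carbons. In `C=C[N:5]1[N:4]=[N:6][CH2:7][C:1]1(C#N)C#N` the ring runs N5, N4, N6, C7, C1, and the carbon with the two cyano groups stands next to the nitrogen with the vinyl group. In `C=C[N:5]1[CH2:7][C:1](C#N)(C#N)[N:6]=[N:4]1` the ring runs N5, N4, N6, C1, C7, and that carbon stands next to the terminal nitrogen of the former azide chain. On each path C1-C7 and N4-N5 drop to single bonds, and the vinyl and cyano groups stay on the atoms that carried them.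

Two quantities serve to follow the bonds and atoms along each path: the charges are IAO charges and the bond orders are of Wiberg's kind, in the IAO basis, at B3LYP-D3(BJ)/def2-SVP. Which new bond has come further at each transition state? How high is each barrier, how do the two reaction energies compare, and what do the charges on the reacting atoms look like on each path?

On the substituted carbon at substituted nitrogen path the reacting atoms form a ring of five atoms at the transition state. For the two new bonds of this path, N5-C1 stands at 25% of its change in bond order at the transition state of the substituted carbon at substituted nitrogen path, while N6-C7 stands at 51% of its change in bond order. In the pair, N6-C7 is further along than N5-C1 at the transition state of the substituted carbon at substituted nitrogen path. Turning to the other orientation, N5-C7 stands at 47% of its change in bond order at the transition state of the substituted carbon at terminal nitrogen path, while N6-C1 stands at 24% of its change in bond order. For this pair, N5-C7 is further along than N6-C1 at the transition state of the substituted carbon at terminal nitrogen path. The transition state is early in both paths.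

Now for the heights of the two barriers. Energies are given in electronic energy at ωB97M-V/def2-TZVP//B3LYP-D3(BJ)/def2-SVP in the gas phase and a barrier is counted from the separated molecules, unless something else is named. Between the two orientations, the calculation finds that from the substituted carbon at substituted nitrogen path to the substituted carbon at terminal nitrogen path the barrier in electronic energy above the separated molecules at ωB97M-V/def2-TZVP//B3LYP-D3(BJ)/def2-SVP in the gas phase goes down by 3.6 kcal/mol, from 19.6 kcal/mol to 16.0 kcal/mol. With both barriers in place, the substituted carbon at terminal nitrogen path is favoured over the substituted carbon at substituted nitrogen path, of the paths computed. A second pair of barriers stands beside these: the barrier in electronic energy above the separated molecules at B3LYP-D3(BJ)/def2-SVP in the gas phase on the substituted carbon at substituted nitrogen path, 12.6 kcal/mol, is higher than that on the substituted carbon at terminal nitrogen path, 10.7 kcal/mol.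

What of the two products? The reaction energy in electronic energy between the separate, relaxed molecules of the two sides at ωB97M-V/def2-TZVP//B3LYP-D3(BJ)/def2-SVP in the gas phase on the substituted carbon at substituted nitrogen path, -22.4 kcal/mol, and that on the substituted carbon at terminal nitrogen path, -22.8 kcal/mol, are about the same.

The transition states can also be set side by side atom by atom. What charges do the two alkene carbons carry? The computed structure of the one orientation has C1 with a charge of -0.08 e at the transition state of the substituted carbon at substituted nitrogen path and C7 with a charge of -0.21 e. The computed structure of the other has C1 with a charge of -0.13 e at the transition state of the substituted carbon at terminal nitrogen path and C7 with a charge of -0.17 e. At the azide nitrogen with the vinyl group, the charge on N5 at the transition state of the substituted carbon at substituted nitrogen path, -0.15 e, is more negative than that at the transition state of the substituted carbon at terminal nitrogen path, -0.12 e. At the terminal nitrogen, the charge on N6 at the transition state of the substituted carbon at substituted nitrogen path, -0.12 e, is more negative than that at the transition state of the substituted carbon at terminal nitrogen path, -0.08 e.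

Does the charge on N6 at the transition state go along with the barrier here?

In this pair the lower barrier in electronic energy above the separated molecules at ωB97M-V/def2-TZVP//B3LYP-D3(BJ)/def2-SVP in the gas phase goes with the less negative charge on N6 at the transition state.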